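`C=C[C:1]#[N+:2][O-:6].C[C:4](C(F)(F)F)=[O:7]>>C=C[C:1]1=[N:2][O:6][C@:4](C)(C(F)(F)F)[O:7]1`

`[CH:1]#[N+:2][O-:6].C[C:4](C(F)(F)F)=[O:7]>>C[C@@:4]1(C(F)(F)F)[O:6][N:2]=[CH:1][O:7]1`

Each of the two reactions drawn here, read from left to right, is a 1,3-dipolar cycloaddition of a nitrile oxide to a carbonyl group.

The vinyl member and the hydrogen member share one carbonyl partner, a ketone whose carbonyl carbon C4 bears a methyl group and a trifluoromethyl group and is double-bonded to O7. They also share the reacting chain of the nitrile oxide, the atoms C1, N2 and O6, in which C1 is triple-bonded to N2, N2 carries a formal positive charge and O6 a formal negative charge. In both reactions two bonds form: C1-O7 and O6-C4. No bond breaks as drawn. C1-N2 drops to a double bond and O7-C4 drops to a single bond, and the formal charges on N2 and O6 disappear. The one group that differs is the substituent on C1: a vinyl group in the vinyl member, a hydrogen atom in the hydrogen member. This group stands directly on a reacting atom: C1 gains the new bond to O7. The carbon-carbon double bond of the vinyl group is drawn unchanged on both sides. Each product is a five-membered ring of C1, N2, O6, C4 and O7, with N2 bonded to O6. C4 holds the two ring oxygens O6 and O7 besides its methyl and trifluoromethyl groups, and it is drawn as a stereocentre. The substituent on C1 stands outside the ring.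

For either member a barrier is the height above the separated molecules; the kind of energy and the medium stay the same throughout: electronic energy, in the gas phase; a gap is called only where it is larger than 1.0 kcal/mol; one set of geometries, from B3LYP-D3(BJ)/def2-SVP, serves both levels. The vinyl member comes to a barrier of 5.2 kcal/mol at B3LYP-D3(BJ)/def2-SVP, the hydrogen member to one of 10.3 kcal/mol; the vinyl member's is the lower by 5.1 kcal/mol. For the vinyl member the barrier at B3LYP-D3(BJ)/def2-TZVP is 8.8 kcal/mol, for the hydrogen member it is 13.3 kcal/mol; between the two lies a gap of 4.5 kcal/mol, the vinyl member being the lower. Set against B3LYP-D3(BJ)/def2-SVP, B3LYP-D3(BJ)/def2-TZVP moves the vinyl member's barrier by +3.6 kcal/mol and the hydrogen member's by +3.0 kcal/mol; taken as the hydrogen member's barrier less the vinyl member's, the gap is +5.1 kcal/mol at B3LYP-D3(BJ)/def2-SVP and +4.5 kcal/mol at B3LYP-D3(BJ)/def2-TZVP, a move of 0.6 kcal/mol. Across 38 counted pairs of 39 reactions in this class, the same change of level moves a barrier by 2.5 kcal/mol in the median and a pair's gap by 0.3 kcal/mol, sizes without sign; eight of ten gaps move by 0.7 kcal/mol or less; of the 33 pairs whose gap is called at B3LYP-D3(BJ)/def2-SVP, the order at B3LYP-D3(BJ)/def2-TZVP is the same in 29, the reverse in none and too close to call in 4; this pair is among those counted. When a further pair of the class is taken up, the estimate of the gap at B3LYP-D3(BJ)/def2-TZVP is the gap at B3LYP-D3(BJ)/def2-SVP, to within 0.7 kcal/mol in eight cases of ten; a single barrier is another matter: its median move, 2.5 kcal/mol, is at least twice the gap's, 0.3 kcal/mol; what is counted is what the change of level does to a pair's gap, not the error of either level. This pair's gap moves by 0.6 kcal/mol, within the allowance of 0.7 kcal/mol; and the order stands: the lower barrier is the vinyl member's at B3LYP-D3(BJ)/def2-SVP and at B3LYP-D3(BJ)/def2-TZVP.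

How often such an estimate holds was counted on some computed cases of the class; for further cases it may hold less often.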